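`CC(=O)O[C:6](/[CH:9]=[CH:5]/CCC[CH:2]=[CH2:4])=[CH2:3]`

Trust nothing that is not drawn. C6 carries the ester oxygen and a double bond to the methylene end C3. C9 links C6 to C5, and C5 carries a three-carbon chain. That chain ends at C2, which has a double bond to the methylene end C4. Nothing else sits on these carbons except hydrogen.

The reaction as drawn is `CC(=O)O[C:6](/[CH:9]=[CH:5]/CCC[CH:2]=[CH2:4])=[CH2:3]>>CC(=O)O[C:6]1=[CH:9][C@H:5]2CCC[C@H:2]2[CH2:4][CH2:3]1`. The step drawn here, read from left to right, is an intramolecular Diels-Alder reaction.

Two bonds form, C5-C2 and C3-C4. As drawn, C5-C9, C6-C3 and C2-C4 each drop to a single bond, and C9-C6 rises to a double bond. The product holds a five-membered ring fused to a six-membered ring.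

What could one say from this alone? The forecaster reasoned that the two bonds would form in one stage over a single transition state. It reasoned that the short chain would force C5 and C2 close before C3 and C4 could approach. The forecaster judged that the ester oxygen would pull slightly the other way and that the chain would outweigh it. The forecaster concluded that C5-C2 should change before C3-C4. The forecaster expected an ordinary barrier for an unactivated alkene that the oxygen on C6 would lower modestly. The transition state should be central.

Now test each claim. For the energies that come next, energies are given in electronic energy at B3LYP-D3(BJ)/def2-SVP in the gas phase, unless something else is named, and a barrier is counted from the minimum at the reactant end of the path. Bond orders are Wiberg bond orders in the IAO basis.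

How long are C5-C2 and C3-C4 at the outset? 3% into the stretch of the path in which the bonds change, the electronic energy at B3LYP-D3(BJ)/def2-SVP in the gas phase stands at 8.0 kcal/mol above the minimum at the reactant end of the path; C5-C2 is 2.71 Å long (bond order 0.05), C3-C4 is 2.68 Å long (0.07).

How high is the saddle point? The calculation gives a barrier of 18.6 kcal/mol in electronic energy above the minimum at the reactant end of the path at B3LYP-D3(BJ)/def2-SVP in the gas phase. The same saddle point carries a barrier of 23.7 kcal/mol in electronic energy above the minimum at the reactant end of the path at ωB97M-V/def2-TZVP//B3LYP-D3(BJ)/def2-SVP in the gas phase. The blind forecast of 23.0 kcal/mol for the barrier in electronic energy above the minimum at the reactant end of the path at B3LYP-D3(BJ)/def2-SVP in the gas phase was 4.4 kcal/mol too high.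

Where along the stretch does the saddle point lie? The transition state comes at 45% of the stretch of the path in which the bonds change. The blind forecast that the transition state would be central does not hold: judged by how far the bond changes have come, the transition state is early.

How many stages are there? The forecast that the path would run in one stage holds: the path has a single stage.

Do C5-C2 and C3-C4 change together or one after the other? C5-C2 reaches half of its change at 56% of the stretch of the path in which the bonds change; C3-C4 reaches half of its change at 50% of that stretch. On the sequence of these two bonds, the blind forecast that C5-C2 would change before C3-C4 along the path is one that the numbers lean against: they put C3-C4 ahead, though not by enough on every measure for a firm call.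

Look again at C5-C2 and C3-C4 on the far side of the saddle point. 73% into the stretch of the path in which the bonds change, the electronic energy at B3LYP-D3(BJ)/def2-SVP in the gas phase stands at 2.8 kcal/mol above the minimum at the reactant end of the path; C5-C2 is 2.04 Å long (bond order 0.72), C3-C4 is 1.84 Å long (0.84). The point at 73% of that stretch is not the path's end: its energy stands 41.0 kcal/mol above the minimum at the product end of the path. The step has a -38.2 kcal/mol reaction energy in electronic energy between the minima at the two ends of the path at B3LYP-D3(BJ)/def2-SVP in the gas phase.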